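`O=c1o[cH:5][cH:3][cH:2][cH:7]1.CC/[CH:6]=[CH:9]\C>>CC[C@@H:6]1[C@H:7]2C(=O)O[C@H:5]([CH:3]=[CH:2]2)[C@@H:9]1C`

`O=c1o[cH:5][cH:3][cH:2][cH:7]1.CO/[CH:6]=[CH:9]\C>>CO[C@H:6]1[C@@H:7]2C(=O)O[C@@H:5]([CH:3]=[CH:2]2)[C@H:9]1C`

The two reactions drawn here belong to one class: read from left to right, each is a Diels-Alder reaction of a 2-pyrone with an alkene.

Common to both reactions is the diene, the pyrone `O=c1o[cH:5][cH:3][cH:2][cH:7]1`. Its six-membered ring holds one oxygen and a carbonyl carbon. The other ring atoms run in the order C5, C3, C2, C7, with C5 bonded to the ring oxygen and C7 bonded to the carbonyl carbon. The partner in each case is an alkene with its double bond between C6 and C9, and C9 bears a methyl group in both. In both reactions two bonds form, C7-C6 and C5-C9, and no bond breaks outright. C6-C9 drops to a single bond, as do C7-C2 and C3-C5 of the diene, while C2-C3 rises to a double bond. The one group that differs sits on C6, a reacting atom, which forms the new bond to C7. The ethyl member carries an ethyl group there, in `CC/[CH:6]=[CH:9]\C`; the methoxy member carries a methoxy group, joined through its oxygen, in `CO/[CH:6]=[CH:9]\C`. Each product, `CC[C@H:6]1[C@@H:9](C)[C@H:5]2[CH:3]=[CH:2][C@@H:7]1C(=O)O2` for the ethyl member and `CO[C@@H:6]1[C@H:9](C)[C@@H:5]2[CH:3]=[CH:2][C@H:7]1C(=O)O2` for the methoxy member, is a bridged bicyclic lactone. C5 and C7 are its bridgeheads, linked by three bridges: the lactone's carbonyl carbon and oxygen, C2 and C3, and C6 and C9.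

For either member a barrier is the height above the separated molecules; which barrier is the lower is said only for gaps over 1.0 kcal/mol; the energies at both levels rest on the geometries optimised at B3LYP-D3(BJ)/def2-SVP; electronic energy and the gas phase hold for every barrier here. The ethyl member's barrier stands at 20.0 kcal/mol and the methoxy member's at 17.8 kcal/mol at M06-2X/def2-TZVP; the gap is 2.2 kcal/mol, and the lower barrier is the methoxy member's. The barriers at ωB97M-V/def2-TZVP are 20.3 kcal/mol for the ethyl member and 18.1 kcal/mol for the methoxy member: the methoxy member has the lower one, by 2.2 kcal/mol. Going from M06-2X/def2-TZVP to ωB97M-V/def2-TZVP, the barrier of the ethyl member moves by +0.3 kcal/mol, that of the methoxy member by +0.3 kcal/mol; the gap, the methoxy member's barrier less the ethyl member's, stays at -2.2 kcal/mol: no move, to the tenth. With 178 pairs of 125 reactions of this class counted, the sizes of the moves have these medians: 0.3 kcal/mol for a barrier, 0.2 kcal/mol for a gap; for eight of ten gaps the move is 0.4 kcal/mol or less; 123 of the pairs have a gap that is called at M06-2X/def2-TZVP: at ωB97M-V/def2-TZVP the order is kept in 121 of these, turned round in none and too close to call in 2; this pair is one of those counted. Where a further pair of the class comes in, the gap at M06-2X/def2-TZVP stands for the gap at ωB97M-V/def2-TZVP, give or take 0.4 kcal/mol in eight cases of ten; against a gap's 0.2 kcal/mol, a barrier's own median move is 0.3 kcal/mol: more, but not twice as much; these numbers are on the change of level alone, not on how true either level is. Here the gap moves by 0.0 kcal/mol and so lies within the 0.4 kcal/mol that eight of ten keep; and the order stands: the lower barrier is the methoxy member's at M06-2X/def2-TZVP and at ωB97M-V/def2-TZVP.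

How often such an estimate holds was counted on some computed cases of the class; for further cases it may hold less often.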